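In `Br[C:5]([CH:1]=[CH2:4])=[CH2:8].c1coc(C[CH:9]=[O:7])c1>>Br[C:5]1=[CH:1][CH2:4][C@@H:9](Cc2ccco2)[O:7][CH2:8]1`, bromine sits on C5, the diene carbon between C1 and the methylene end C8, while C1 carries only hydrogen next to the other methylene end, C4. The aldehyde carbon C9 carries a methylene group linked to a furan ring, and the carbonyl oxygen is O7.

The step drawn here, read from left to right, is a hetero-Diels-Alder reaction of a diene with a heterodienophile.

C4-C9 forms and C8-O7 forms, while C1-C5 rises to a double bond and C1-C4, C5-C8 and C9-O7 drop to single bonds. The drawn product has a ring of six atoms, with bromine still on C5. The transition state is endo, and its reacting atoms form a ring of six atoms.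

The forecaster reasoned that an aldehyde carbonyl would be a poor partner for an unactivated diene with no acid bound to the oxygen. From the structures one would expect the strong carbonyl pi bond and a mediocre orbital match to hold the reaction back. The forecaster judged that the bromine would only weakly change the electronics of the diene, and that the chain on C9 would leave the carbonyl unactivated. The forecaster reasoned that two pi bonds would be traded for two sigma bonds. It expected the loss of the strong carbonyl pi bond to keep the step moderately downhill.

The setting, unless another is named: electronic energy, ωB97M-V/def2-TZVP//B3LYP-D3(BJ)/def2-SVP, the gas phase, with a barrier measured from the separated molecules.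

The calculation finds a barrier that comes to 23.6 kcal/mol in electronic energy above the separated molecules at ωB97M-V/def2-TZVP//B3LYP-D3(BJ)/def2-SVP in the gas phase. The blind forecast of 29.0 kcal/mol for the barrier in electronic energy above the separated molecules at ωB97M-V/def2-TZVP//B3LYP-D3(BJ)/def2-SVP in the gas phase proved 5.4 kcal/mol too high.

The bare electronic energy is only the first kind of energy to consider. Adding zero-point energy yields a barrier that comes to 25.8 kcal/mol in electronic energy with zero-point energy above the separated molecules at ωB97M-V/def2-TZVP//B3LYP-D3(BJ)/def2-SVP in the gas phase. Enthalpy brings a barrier that comes to 24.9 kcal/mol in enthalpy above the separated molecules at ωB97M-V/def2-TZVP//B3LYP-D3(BJ)/def2-SVP in the gas phase. Turning to free energy, the same saddle point shows a barrier that comes to 39.4 kcal/mol in free energy (harmonic, 1 atm) above the separated molecules at ωB97M-V/def2-TZVP//B3LYP-D3(BJ)/def2-SVP in the gas phase. With low modes after Grimme, the count becomes a barrier that comes to 40.3 kcal/mol in free energy (low modes after Grimme, 1 atm) above the separated molecules at ωB97M-V/def2-TZVP//B3LYP-D3(BJ)/def2-SVP in the gas phase.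

The standard state of a free energy for dissolved molecules is a reference concentration of unit molarity for every species. On that footing the harmonic treatment has a barrier that comes to 37.5 kcal/mol in free energy (harmonic, 1 M) above the separated molecules at ωB97M-V/def2-TZVP//B3LYP-D3(BJ)/def2-SVP in the gas phase, and the treatment after Grimme has a barrier that comes to 38.4 kcal/mol in free energy (low modes after Grimme, 1 M) above the separated molecules at ωB97M-V/def2-TZVP//B3LYP-D3(BJ)/def2-SVP in the gas phase.

The count can also begin where the two molecules already lie together. From the complex, the electronic energy shows a barrier that comes to 26.9 kcal/mol in electronic energy above the complex of the two partners at ωB97M-V/def2-TZVP//B3LYP-D3(BJ)/def2-SVP in the gas phase. The same zero in free energy shows a barrier that comes to 31.7 kcal/mol in free energy (harmonic, 1 atm) above the complex of the two partners at ωB97M-V/def2-TZVP//B3LYP-D3(BJ)/def2-SVP in the gas phase. Counted from the complex of the two partners the barrier in electronic energy at B3LYP-D3(BJ)/def2-SVP in the gas phase is 4.5 kcal/mol higher than counted from the separated molecules. The depth of the complex is no sharp number here: in a double-zeta basis close partners borrow each other's basis functions, and that lowers both the complex and the transition state by a few kcal/mol against the separated molecules.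

The path leads to the product `BrC1=CC[C@@H](Cc2ccco2)OC1`. The path closes with a -25.9 kcal/mol reaction energy in electronic energy between the minima at the two ends of the path at ωB97M-V/def2-TZVP//B3LYP-D3(BJ)/def2-SVP in the gas phase. The geometry method yields a -23.9 kcal/mol reaction energy in electronic energy between the minima at the two ends of the path at B3LYP-D3(BJ)/def2-SVP in the gas phase. The relaxed molecules show a -30.7 kcal/mol reaction energy in electronic energy between the separate, relaxed molecules of the two sides at ωB97M-V/def2-TZVP//B3LYP-D3(BJ)/def2-SVP in the gas phase. The blind forecast of -17.0 kcal/mol for the reaction energy in electronic energy between the separate, relaxed molecules of the two sides at ωB97M-V/def2-TZVP//B3LYP-D3(BJ)/def2-SVP in the gas phase proved 13.7 kcal/mol too high.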